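Let us start with what stands on the board. The reactant `N1[C@H:1]([C:9]#[CH:4])[C@@H:3]1[C:6]#[N:7]` is a three-membered ring made of one nitrogen and the two carbons C1 and C3. C1 carries an ethynyl group, C9 bonded to C1 and the terminal carbon C4 beyond it. C3 carries a cyano group, C6 bonded to C3 and the nitrogen N7 at its end. The two unsaturated arms thus hang on neighbouring ring carbons.

Now we look at the product, `N1[CH:1]=[C:9]=[CH:4][N:7]=[C:6]=[CH:3]1`. The ring nitrogen still holds C1 and C3, but these two carbons are no longer joined to each other. C1-C3 breaks. At the outer ends of the arms, C4-N7 forms. In between, the multiple bonds move along by one position. C4-C9 drops to a double bond and C9-C1 rises to a double bond, so C9 is doubly bonded on both sides. On the other arm, C6-N7 drops to a double bond and C3-C6 rises to a double bond, which leaves C6 in the same situation. As drawn, the product is a seven-membered ring that holds two such cumulated carbons.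

If we trace the atoms that take part, C1, C9, C4, N7, C6 and C3, the reacting atoms form a ring of six atoms at the saddle point. The ring nitrogen stays outside that loop and keeps both of its bonds to carbon.

What do we want to know from here? How high is the climb to this saddle point? And what does the same climb come to when other levels are applied to the same optimised structures? We need a convention before any energy goes on the board: unless something else is named, an energy here is an electronic energy at B3LYP-D3(BJ)/def2-SVP in the gas phase, and a barrier is counted from the minimum at the reactant end of the path.

For the climb itself, taken level by level, the barrier in electronic energy above the minimum at the reactant end of the path in the gas phase, always with the saddle point and the minima on both sides as optimised at B3LYP-D3(BJ)/def2-SVP, comes to 41.0 kcal/mol at B3LYP-D3(BJ)/def2-SVP, 42.5 kcal/mol at B3LYP/def2-SVP, 49.0 kcal/mol at M06-2X/def2-TZVP and 48.3 kcal/mol at ωB97M-V/def2-TZVP.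

The reaction energies get their own corner of the board. At the geometry's own level we write a 31.6 kcal/mol reaction energy in electronic energy between the minima at the two ends of the path at B3LYP-D3(BJ)/def2-SVP in the gas phase. With the dispersion term left out, the entry is a 33.9 kcal/mol reaction energy in electronic energy between the minima at the two ends of the path at B3LYP/def2-SVP//B3LYP-D3(BJ)/def2-SVP in the gas phase. Next in the row stands a 46.3 kcal/mol reaction energy in electronic energy between the minima at the two ends of the path at M06-2X/def2-TZVP//B3LYP-D3(BJ)/def2-SVP in the gas phase. The final entry is a 45.3 kcal/mol reaction energy in electronic energy between the minima at the two ends of the path at ωB97M-V/def2-TZVP//B3LYP-D3(BJ)/def2-SVP in the gas phase.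

Now the shifts against the geometry's own level, in the same order. On the dispersion term, at B3LYP-D3(BJ)/def2-SVP, in electronic energy, the D3(BJ) dispersion term lowers the barrier, counted from the minimum at the reactant end of the path, by 1.5 kcal/mol. For the next level, in electronic energy in the gas phase, the change from B3LYP-D3(BJ)/def2-SVP to M06-2X/def2-TZVP//B3LYP-D3(BJ)/def2-SVP raises the barrier, counted from the minimum at the reactant end of the path, by 8.0 kcal/mol. And for the one that remains, in electronic energy in the gas phase, the change from B3LYP-D3(BJ)/def2-SVP to ωB97M-V/def2-TZVP//B3LYP-D3(BJ)/def2-SVP raises the barrier, counted from the minimum at the reactant end of the path, by 7.3 kcal/mol.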